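The question is which bonds this step makes and loses, and how far its reaction energy is corrected. In the structures as drawn, `C[C:8]1=[CH:3]C[CH:6]=[CH:1]1.FC(F)(F)[CH:4]=[O:5]>>C[C:8]1=[CH:1][C@H:6]2C[C@@H:3]1[O:5][C@H:4]2C(F)(F)F`, a methyl group sits on C8, next to the reacting atom C3, and a trifluoromethyl group sits on the reacting atom C4. The step drawn here, read from left to right, is a hetero-Diels-Alder reaction of a diene with a heterodienophile.

On the left stand two molecules. The diene is a five-membered carbon ring with double bonds at C8-C3 and C6-C1, its ends C3 and C6 being joined through a methylene group. The other molecule is trifluoroacetaldehyde, with its carbonyl group at C4-O5. On the right stands one molecule, a bridged bicycle with C3 and C6 as bridgeheads, spanned by the methylene group, by the pair C8 and C1, and by the pair O5 and C4. Two bonds are new: C6-C4 joins carbon to carbon, and C3-O5 joins carbon to oxygen. Of the two diene ends, C3 is the one bonded to the methyl-bearing C8, and it is C3 that takes the oxygen. C4-O5 drops to a single bond. C8-C3 and C6-C1 each drop to a single bond, and C1-C8 rises to a double bond. C3, C6 and C4 each carry one hydrogen and are stereocentres in the product as drawn. The reacting atoms form a ring of six atoms at the transition state, which is endo with the trifluoromethyl group as reference.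

Energies, geometries and harmonic frequencies alike come from B3LYP-D3(BJ)/def2-SVP, gas phase; both reaction energies are differences between the separate, relaxed molecules of the two sides, product side less reactant side; throughout this class two molecules become one. This step's reaction energy: -19.9 kcal/mol in electronic energy, -14.8 kcal/mol with zero-point energy; the correction is +5.1 kcal/mol. The correction is a change in zero-point energy, the energy that every vibration keeps even at absolute zero: one molecule made from two has more vibrations than the two had together. Taking every class together, over 22,029 computed steps in which two molecules become one, none larger than 28 non-hydrogen atoms, the correction has a median of +4.5 kcal/mol, and four in five lie between +3.4 kcal/mol and +5.6 kcal/mol; without a class to go by, the estimate is the electronic reaction energy plus 4.5 kcal/mol, give or take 1.1 kcal/mol. That count is mostly of cycloadditions, though, and a whole class of any kind can lie outside its margin. Set apart as this class, 648 counted steps show a median correction of +5.0 kcal/mol, with +3.4 kcal/mol to +5.7 kcal/mol for four in five; this step's own correction lies inside that range. The class's rule gives a further step's reaction energy with zero-point energy as its electronic reaction energy plus 5.0 kcal/mol, give or take 1.6 kcal/mol (how far that range reaches from its median); what the margin covers is the correction's spread, not the error of a reaction energy. For this step the count of molecules alone leads to -15.4 kcal/mol, the calculation to -14.8 kcal/mol: a gap of 0.6 kcal/mol, inside the count's margin of 1.1 kcal/mol. The class's rule, worked likewise: -19.9 kcal/mol plus 5.0 kcal/mol gives -14.9 kcal/mol, 0.1 kcal/mol from the computed -14.8 kcal/mol, inside the class's margin of 1.6 kcal/mol; on this step the class's rule is the closer of the two.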